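The reactant `Cc1c[c:7](N)[cH:5][o:3]1` is a five-membered ring that holds one oxygen, O3. C5 sits next to O3 and carries the hydrogen H5. Its other ring neighbour, C7, carries the amino group. A methyl group stands on the carbon on the other side of O3, away from the reacting atoms.

What has to happen is read from the labelled reaction `Cc1c[c:7](N)[cH:5][o:3]1>>CC1=C[C@H:7](N)[C-:5]=[O+:3]1`. C5-H5 breaks and C7-H5 forms, so H5 moves from one ring carbon to its neighbour. H5, C5 and C7 make up a ring of three atoms at the transition state. In the product `CC1=C[C@H:7](N)[C-:5]=[O+:3]1` C7 has four single bonds, and C5 is drawn with a negative formal charge beside a positively charged O3.

What would one expect from these structures alone? The forecaster reasoned that the ring gives up its delocalization and that C5 is left as a carbene supported by the lone pair of O3. It reasoned that such a product should lie high above the reactant, so the barrier should be high as well. The forecaster pictured H5 bridging C5 and C7 in a single three-centre transition state, and it expected no intermediate and a path in one continuous stage. The forecaster argued that so costly a step should have a transition state close to the product in its bonding. It thought that H5 would have to lift away from C5 before it could close onto C7, so the breaking bond would change before the forming one.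

Two conventions are needed for what comes next. For the energies, the level is B3LYP-D3(BJ)/def2-SVP in the gas phase and the energies are given in electronic energy, unless something else is named; a barrier is counted from the minimum at the reactant end of the path. For the bonds, by bond order is meant the Wiberg bond order in the IAO basis, by charge the IAO charge.

Where does H5 stand once it is between the two carbons? The calculation finds that at 53% of the stretch of the path in which the bonds change the electronic energy at B3LYP-D3(BJ)/def2-SVP in the gas phase is 68.2 kcal/mol above the minimum at the reactant end of the path, with C7-H5 at 1.26 Å (bond order 0.52), C5-H5 at 1.43 Å (0.37).

Where on this stretch is the top? The calculation finds that the transition state comes at 63% of the stretch of the path in which the bonds change. On its position: the blind forecast that the transition state would be late holds: judged by how far the bond changes have come, the transition state is late.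

How high is the top? The calculation gives a 68.8 kcal/mol barrier in electronic energy above the minimum at the reactant end of the path at B3LYP-D3(BJ)/def2-SVP in the gas phase. With single-point energies on the same geometries it gives a 63.4 kcal/mol barrier in electronic energy above the minimum at the reactant end of the path at ωB97M-V/def2-TZVP//B3LYP-D3(BJ)/def2-SVP in the gas phase. On the height: the blind forecast of 72.0 kcal/mol for the barrier in electronic energy above the minimum at the reactant end of the path at B3LYP-D3(BJ)/def2-SVP in the gas phase came out 3.2 kcal/mol too high.

Which of the two bonds to H5 changes ahead of the other? According to the calculation, C5-H5 reaches half of its change at 44% of the stretch of the path in which the bonds change, and C7-H5 reaches half of its change at 46% of that stretch. It also finds that at the transition state, C5-H5 and C7-H5 are about equally far along. On the sequence: the blind forecast that C5-H5 would change before C7-H5 along the path stays open: the calculation does not settle it.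

What is left to look at is the end of the stretch, where the former H5 sits on C7 and the question is what remains of its link to C5 and what the energy is there. The calculation finds that at 96% of the stretch of the path in which the bonds change the electronic energy at B3LYP-D3(BJ)/def2-SVP in the gas phase is 67.2 kcal/mol above the minimum at the reactant end of the path, with C7-H5 at 1.14 Å (bond order 0.80), C5-H5 at 1.85 Å (0.10).

Does the path show any pause on the way? On its shape: the blind forecast that the path would run in one stage holds: the path has a single stage.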